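How high is the barrier of the step `O=[N+]([O-])c1cccc([C@H:5]2[CH:9]=[CH:2][CH2:8][S@:6](=O)[O:4]2)c1>>O=[N+]([O-])c1cccc(/[CH:5]=[CH:9]/[CH:2]=[CH2:8])c1.O=[S:6]=[O:4]`, and how far does its value depend on what is counted?

C5 carries the nitro-substituted aryl ring and is bonded to O4. S6 holds the sulfinyl oxygen and is bonded to O4 and C8. C8 is a methylene end, C2-C9 is drawn double, and the ring counts six atoms. In the step C8-S6 and C5-O4 break.

The step drawn here, read from left to right, is a retro-hetero-Diels-Alder loss of sulfur dioxide from a sultine to a diene.

The forecaster judged the sultine a weak linkage with long polarizable bonds to sulfur. It expected this to keep the barrier down. The forecaster reasoned that the lost sigma bonds would be repaid by the new carbon-carbon pi bond, the second sulfur-oxygen double bond and the aryl conjugation. It thought the adduct bound in electronic energy, and it expected a reaction energy slightly on the uphill side.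

What follows is electronic energy at ωB97M-V/def2-TZVP on geometries from B3LYP-D3(BJ)/def2-SVP in the gas phase wherever nothing else is named, with each barrier counted from the reactant at its lowest located minimum.

The calculation arrives at a barrier of 21.7 kcal/mol in electronic energy above the reactant at its lowest located minimum at ωB97M-V/def2-TZVP//B3LYP-D3(BJ)/def2-SVP in the gas phase. The blind forecast of 23.0 kcal/mol for the barrier in electronic energy above the reactant at its lowest located minimum at ωB97M-V/def2-TZVP//B3LYP-D3(BJ)/def2-SVP in the gas phase was 1.3 kcal/mol too high, which counts as a hit.

The kind of energy comes next. With zero-point energy the step has a barrier of 20.4 kcal/mol in electronic energy with zero-point energy above the reactant at its lowest located minimum at ωB97M-V/def2-TZVP//B3LYP-D3(BJ)/def2-SVP in the gas phase. Enthalpy brings a barrier of 20.5 kcal/mol in enthalpy above the reactant at its lowest located minimum at ωB97M-V/def2-TZVP//B3LYP-D3(BJ)/def2-SVP in the gas phase. Harmonic free energy brings a barrier of 20.9 kcal/mol in free energy (harmonic, 1 M) above the reactant at its lowest located minimum at ωB97M-V/def2-TZVP//B3LYP-D3(BJ)/def2-SVP in the gas phase.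

The treatment of low modes after Grimme gives each vibration an entropy between that of a harmonic oscillator and that of a free rotor, the closer to the rotor the softer the vibration, while zero-point energy and enthalpy stay harmonic.

With that treatment the step has a barrier of 20.5 kcal/mol in free energy (low modes after Grimme, 1 atm) above the reactant at its lowest located minimum at ωB97M-V/def2-TZVP//B3LYP-D3(BJ)/def2-SVP in the gas phase.

The same geometries can also be taken to other levels. Side by side, the barrier in electronic energy above the reactant at its lowest located minimum in the gas phase, always with the saddle point and the minima on both sides as optimised at B3LYP-D3(BJ)/def2-SVP, comes to 15.9 kcal/mol at B3LYP-D3(BJ)/def2-SVP, 15.0 kcal/mol at B3LYP-D3(BJ)/6-31G(d), 11.6 kcal/mol at B3LYP-D3(BJ)/def2-TZVP, 21.0 kcal/mol at PBE0-D3(BJ)/def2-SVP and 21.7 kcal/mol at ωB97M-V/def2-TZVP.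

Continuum solvent comes last: going from the gas phase to the SMD (solvation model based on density) continuum model of acetonitrile at B3LYP-D3(BJ)/def2-SVP, in electronic energy, moves the barrier, counted from the reactant at its lowest located minimum, by 0.0 kcal/mol, which counts as about the same.

Where does the step lead? The path ends with a 4.3 kcal/mol reaction energy in electronic energy between the minima at the two ends of the path at ωB97M-V/def2-TZVP//B3LYP-D3(BJ)/def2-SVP in the gas phase. The step comes to a 6.1 kcal/mol reaction energy in electronic energy between the separate, relaxed molecules of the two sides at ωB97M-V/def2-TZVP//B3LYP-D3(BJ)/def2-SVP in the gas phase. The blind forecast of 5.0 kcal/mol for the reaction energy in electronic energy between the separate, relaxed molecules of the two sides at ωB97M-V/def2-TZVP//B3LYP-D3(BJ)/def2-SVP in the gas phase was 1.1 kcal/mol too low, which counts as a hit.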